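The bonds to be made and broken are named by the atom labels of the reaction as drawn: `[NH:4]=[CH2:6].C=[CH:7][CH:5](NC)[OH:3]>>CN[CH:5]=[O:3].C=[CH:7][CH2:6][NH2:4]`. The steps of its class are taken from two public data sets and computed anew: those in which the same pattern of bonds between the same elements forms, breaks and changes in order. Two bonds form, C6-C7 and N4-H3, and two break, C7-C5 and H3-O3. In the same step C5-O3 rises to a double bond and C6-N4 drops to a single bond.

One partner, `[CH2:6]=[NH:4]`, is methanimine, the parent imine: C6 carries two hydrogens and a double bond to N4, and N4 carries one hydrogen. Neither reacting atom of this molecule bears any carbon substituent. The other partner, `C=[CH:7][CH:5]([OH:3])NC`, is a hemiaminal. Its carbon C5 bears four substituents: one hydrogen, a hydroxyl group made up of O3 and H3, a methylamino group, and a vinyl group attached through C7. C7 is the inner carbon of that vinyl group. It carries one hydrogen and a double bond to a terminal methylene carbon, and this double bond stands unchanged in the drawn product.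

Read as two transfers, the step hands the vinyl group from C5 to C6 and H3 from O3 to N4. At the saddle point the reacting atoms form a ring of six atoms: C5, C7, C6, N4, H3 and O3.

What is new in the products is a carbonyl group at C5, in the formamide `CN[CH:5]=[O:3]`, and an aminomethyl group on C7, in allylamine `C=[CH:7][CH2:6][NH2:4]`, where N4 now bears two hydrogens, the former H3 among them.

Gas phase, electronic energies, barriers from the separated molecules; the geometries come from B3LYP-D3(BJ)/def2-SVP. 45.0 kcal/mol at M06-2X/def2-TZVP, 45.7 kcal/mol at ωB97M-V/def2-TZVP: this step's barrier moves by +0.7 kcal/mol between the two. That move has a median of +0.6 kcal/mol in its class (130 steps computed alike) and runs from -0.6 kcal/mol to +1.4 kcal/mol in eight of ten: this step lies inside that span. For a next step of this class computed alike: add the class's median to the barrier at M06-2X/def2-TZVP and allow for 1.2 kcal/mol: in eight of ten or more of these steps the sum lay that near the barrier at ωB97M-V/def2-TZVP. For this step too the sum came within the allowance: 45.6 kcal/mol, 0.1 kcal/mol from its barrier at ωB97M-V/def2-TZVP; without the median added the miss is 0.7 kcal/mol; this step is one of the 130 steps counted.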